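Reading the drawing: a formyl group, an amino group and a methyl group all sit on one carbon, and that carbon is joined to the nitrogen of an imine, `C/[CH:6]=[N:5]/[C:9](C)(N)[CH:1]=O>>C[CH:6](/[N:5]=[C:9](\C)N)[CH:1]=O`. Its class: steps of two public data sets, computed anew, in which bonds between the same elements form, break and change their order in the same pattern.

Reactant, atom by atom. C9 is a quaternary carbon: it carries the methyl group, the amino group, the formyl carbon C1 and the imine nitrogen N5. N5 is double-bonded to C6, and C6 carries one hydrogen and a second methyl group. C1 carries one hydrogen and the carbonyl oxygen, and C9-C1 is its one link to the rest of the molecule. The molecule is an aldehyde and an imine at once, the two functions joined through C9. As drawn, C9 bears four different groups, with no configuration given.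

One molecule goes in and one comes out, with the same atoms: this is an isomerisation. Four bonds change, and all four lie among C1, C6, N5 and C9. C9-C1 breaks. C6-C1 forms. C9-N5 rises to a double bond. C6-N5 drops to a single bond. At the saddle point, these reacting atoms form a ring of four atoms. The carbonyl oxygen and the hydrogen stay on C1, so the formyl group travels as a unit from one end of the carbon-nitrogen-carbon chain to the other. No hydrogen changes its atom, and the amino group and both methyl groups stay where they are.

The product is an amidine: the amino group and N5 now share C9 through its new double bond. C6 is now a saturated carbon bearing the formyl group, with four different groups and no configuration drawn.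

Gas phase, electronic energies, barriers from the minimum at the reactant end of the path; the geometries come from B3LYP-D3(BJ)/def2-SVP. This step's barrier reads 63.7 kcal/mol at B3LYP/def2-SVP and 63.4 kcal/mol at B3LYP-D3(BJ)/def2-SVP, a move by -0.3 kcal/mol. Over 135 steps of the class, computed alike, that change has a median of -0.6 kcal/mol; its middle eight tenths run from -1.4 kcal/mol to +0.3 kcal/mol: this step lies inside that span. In eight of ten or more of these steps the class's median, added to the barrier at B3LYP/def2-SVP, gave the barrier at B3LYP-D3(BJ)/def2-SVP to within 0.9 kcal/mol: on a next step of the class computed alike allow for that much. For this step too the sum came within the allowance: 63.1 kcal/mol, 0.3 kcal/mol from its barrier at B3LYP-D3(BJ)/def2-SVP; with nothing added the two barriers lie 0.3 kcal/mol apart; this step is itself among the 135 steps counted.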